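Student: Which bonds change in this step, and how high is its barrier?

Tutor: Start from the groups on the reacting atoms, as drawn: `c1cc([N+:8](=[CH2:6])[CH-:7]/[CH:5]=[CH:1]\[CH3:9])ccn1>>c1cc([N:8]([CH3:6])/[CH:7]=[CH:5]\[CH:1]=[CH2:9])ccn1`. As drawn, from left to right, this step is a [1,6] shift of hydrogen from a methyl group, cis to the dipole on the far carbon of the vinyl group, to the methylene end of a vinyl azomethine ylide, giving an N-methyl-1-aminodiene. C9 is a methyl carbon that bears H9 and two further hydrogens, and it is attached to C1 of the double bond C1-C5. C5 is joined by a single bond to C7, which bears one hydrogen and the negative formal charge. C7 is attached to N8, which bears the positive formal charge. N8 also carries the pyridine ring, through the ring carbon opposite the ring nitrogen, and a double bond to C6, a methylene carbon with two hydrogens.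

In the step, the H9-C9 bond breaks and the H9-C6 bond forms. C9-C1 rises to a double bond, C1-C5 drops to a single bond, C5-C7 rises to a double bond, and N8-C6 drops to a single bond. The product carries no formal charges: C6 is a methyl group on N8, C9 is a terminal methylene, and the new double bonds C5-C7 and C9-C1 make up a diene attached to N8 at C7.

The two barriers told here count from the reactant at its lowest located minimum; in this class one molecule passes through the saddle point; all at B3LYP-D3(BJ)/def2-SVP in the gas phase, the geometries and harmonic frequencies too. The zero-point energy is the vibrational energy left at absolute zero; the saddle point's share less the starting point's is added to the electronic barrier. In electronic energy the barrier is 7.2 kcal/mol, with zero-point energy 5.9 kcal/mol: this step's correction comes to -1.3 kcal/mol. With 127 of the class's steps counted the median correction is -1.6 kcal/mol; four in five range from -2.1 kcal/mol to -1.2 kcal/mol; the step told here lies inside that range. The rule to carry over: electronic barrier less 1.6 kcal/mol gives the barrier with zero-point energy, within 0.5 kcal/mol for at least four in five counted steps. Here: 5.6 kcal/mol with the median correction, 5.9 kcal/mol by the calculation: 0.3 kcal/mol apart, inside the margin.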